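Which bonds does the step `[CH:1]#[N+:7][CH2-:5].CC(=O)[C:9](C)=[CH2:6]>>CC(=O)[C@:9]1(C)[CH:1]=[N:7][CH2:5][CH2:6]1` make and break, and where does it stand in its class? As drawn, from left to right, this step is a 1,3-dipolar cycloaddition of a nitrile ylide to an alkene. C1-C9 and C5-C6 are the two bonds to be made; none has to be broken, and C9-C6 drops to a single bond. On the left stands the nitrile ylide `[CH:1]#[N+:7][CH2-:5]`: C1 carries one hydrogen and a triple bond to N7, N7 carries the positive charge, and C5 is a methylene end with the negative charge. Its partner is the alkene `[CH2:6]=[C:9](C)C(C)=O`, in which C6 is a methylene end and C9 carries a methyl group and an acetyl group. On the right stands `CC(=O)[C@:9]1(C)[CH:1]=[N:7][CH2:5][CH2:6]1`, one neutral molecule with a five-membered ring of C1, N7, C5, C6 and C9. The triple bond of the ylide appears there as a double bond, and C9 is a stereocentre. The comparison is of electronic energies in the gas phase; both levels are run on one set of geometries, from B3LYP-D3(BJ)/def2-SVP; each reaction energy is taken between the separate, relaxed molecules of the two sides. For this step the calculation gives a reaction energy of -66.3 kcal/mol at B3LYP-D3(BJ)/def2-SVP and of -61.6 kcal/mol at B3LYP-D3(BJ)/def2-TZVP: a shift of +4.7 kcal/mol. In this class, with 262 steps counted, the shift has a median of +4.9 kcal/mol, eight of ten from +4.1 kcal/mol to +5.8 kcal/mol; this step, one of those counted, lies inside that span. On a further step of the class, the reaction energy at B3LYP-D3(BJ)/def2-TZVP is estimated as the one at B3LYP-D3(BJ)/def2-SVP plus 4.9 kcal/mol, give or take 0.9 kcal/mol (how far the span above reaches from its median); such a margin covers the move from one level to the other and says nothing of the error left at the second. For this step the rule yields -66.3 kcal/mol plus 4.9 kcal/mol, that is -61.4 kcal/mol, where B3LYP-D3(BJ)/def2-TZVP gives -61.6 kcal/mol; the difference, 0.2 kcal/mol, is inside the margin. This step's reaction energy is better taken from ωB97M-V/def2-TZVP, which on the same geometries gives -72.9 kcal/mol.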